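Take the reaction as drawn for the methoxy member: `CO/[CH:1]=[CH:8]/[CH:7]=[CH2:6].C[C:2](c1ccccc1)=[S:5]>>CO[C@H:1]1[CH:8]=[CH:7][CH2:6][S:5][C@:2]1(C)c1ccccc1`. Which groups sit on the reacting atoms? On C1 you see the methoxy group, C2 carries a methyl and a phenyl group, and C6 is a methylene end. Two bonds form, C1-C2 and C6-S5, and they close a ring of six atoms. Meanwhile C8-C7 rises to a double bond and C1-C8, C6-C7 and C2-S5 each drop to a single bond.

Now the change. The second member, `[CH2:6]=[CH:7]/[CH:8]=[CH:1]/OC(C)=O`, has the acetoxy group on C1 in place of the methoxy group, and the partner `CC(=S)c1ccccc1` stays as it is. The change sits directly on an atom that gains a bond. What does the swap do to the barrier? And how do the two forming bonds respond at the transition state?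

Take the convention for energies first: unless the sentence names something else, read every energy as electronic energy at ωB97M-V/def2-TZVP on geometries from B3LYP-D3(BJ)/def2-SVP in the gas phase and every barrier as measured from the separated molecules. Each member's transition state is the exo one; the endo paths are not compared here. In the calculation, going from the methoxy member to the acetoxy member lowers the barrier in electronic energy above the separated molecules at ωB97M-V/def2-TZVP//B3LYP-D3(BJ)/def2-SVP in the gas phase by 1.2 kcal/mol, from 11.1 kcal/mol to 9.9 kcal/mol.

Now open up each transition state. Start at C1, the atom carrying the group. How long is C1-C2 in each member? The optimised structures show that C1-C2 at the transition state of the acetoxy member, 2.45 Å, is shorter than that bond at the transition state of the methoxy member, 2.52 Å. For what comes next, bond orders are Wiberg bond orders in the IAO basis, at B3LYP-D3(BJ)/def2-SVP. How far has this bond come? Here the share of its change in bond order that C1-C2 has made at the transition state of the methoxy member, 25%, and that at the transition state of the acetoxy member, 28%, are about the same.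

Turn to the other end of the chain, to C6-S5. What are its lengths? In the computed geometries, C6-S5 at the transition state of the methoxy member, 2.18 Å, is shorter than that bond at the transition state of the acetoxy member, 2.26 Å. And its progress? C6-S5 has made 55% of its change in bond order at the transition state of the methoxy member, and C6-S5 has made 50% of its change in bond order at the transition state of the acetoxy member.

Which bond has come further within each member? C6-S5 is further along than C1-C2 at the transition state of the methoxy member, and C6-S5 is further along than C1-C2 at the transition state of the acetoxy member. Where does each saddle point stand on its path? The transition state of the methoxy member is central, and the transition state of the acetoxy member is early.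

Where does the step end? You can read that for both members at once: the reaction energy in electronic energy between the separate, relaxed molecules of the two sides at ωB97M-V/def2-TZVP//B3LYP-D3(BJ)/def2-SVP in the gas phase for the methoxy member, -32.5 kcal/mol, is higher than that for the acetoxy member, -37.5 kcal/mol.

Now hold the two barriers against a second method: the barrier in electronic energy above the separated molecules at B3LYP-D3(BJ)/def2-SVP in the gas phase for the methoxy member, 4.7 kcal/mol, is higher than that for the acetoxy member, 3.2 kcal/mol.

Does the C1-C2 distance at the transition state go along with the barrier here?

In this pair the lower barrier in electronic energy above the separated molecules at ωB97M-V/def2-TZVP//B3LYP-D3(BJ)/def2-SVP in the gas phase goes with the shorter C1-C2 distance at the transition state.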